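Student: If a paper quotes one barrier for this rearrangement, how does that number look at the other levels?

Tutor: Begin with the ring of atoms in which the bonds change. In `CC(C)O[C:2]([N:6](C)[CH2:1][CH:9]=[CH2:3])=[CH2:8]` follow the chain C8, C2, N6, C1, C9, C3: six atoms in a row, with the two ends, C8 and C3, unbonded. At the saddle point these reacting atoms form a ring of six, and the calculation finds it in a boat shape. Now read the changes off the drawn structures. C8-C3 forms. N6-C1 breaks. C2-N6 rises to a double bond, and so does C1-C9. C8-C2 drops to a single bond, and C9-C3 does likewise. What comes out is `CC(C)O/[C:2](=[N:6]\C)[CH2:8][CH2:3][CH:9]=[CH2:1]`, in which the allyl group has left nitrogen and hangs on carbon C8 through its other end.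

The geometries of the saddle point and of the minima on both sides were optimised at B3LYP-D3(BJ)/def2-SVP; every other level is a single point on those geometries. How high is the barrier at the geometry's own level, and what does each other level make of it? One convention is needed here: unless something else is named, an energy here is an electronic energy at B3LYP-D3(BJ)/def2-SVP in the gas phase, and a barrier is counted from the reactant at its lowest located minimum.

For the geometry's own level the result is a 34.2 kcal/mol barrier in electronic energy above the reactant at its lowest located minimum at B3LYP-D3(BJ)/def2-SVP in the gas phase, and the step ends with a -10.9 kcal/mol reaction energy in electronic energy between the separate, relaxed molecules of the two sides at B3LYP-D3(BJ)/def2-SVP in the gas phase.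

Take next the level with the other basis set and the dispersion term kept. It yields a 31.8 kcal/mol barrier in electronic energy above the reactant at its lowest located minimum at B3LYP-D3(BJ)/6-31G(d)//B3LYP-D3(BJ)/def2-SVP in the gas phase. Against the geometry's own level, in electronic energy in the gas phase, the change from B3LYP-D3(BJ)/def2-SVP to B3LYP-D3(BJ)/6-31G(d)//B3LYP-D3(BJ)/def2-SVP lowers the barrier, counted from the reactant at its lowest located minimum, by 2.4 kcal/mol.

Then the same level with the dispersion term left out. Here the calculation has a 34.1 kcal/mol barrier in electronic energy above the reactant at its lowest located minimum at B3LYP/6-31G(d)//B3LYP-D3(BJ)/def2-SVP in the gas phase. In electronic energy in the gas phase, the change from B3LYP-D3(BJ)/def2-SVP to B3LYP/6-31G(d)//B3LYP-D3(BJ)/def2-SVP moves the barrier, counted from the reactant at its lowest located minimum, by 0.1 kcal/mol, which counts as about the same.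

What remains is the level with another functional and another basis set. On the same geometries it comes to a 38.5 kcal/mol barrier in electronic energy above the reactant at its lowest located minimum at M06-2X/def2-TZVP//B3LYP-D3(BJ)/def2-SVP in the gas phase, and beside it stands a -11.0 kcal/mol reaction energy in electronic energy between the separate, relaxed molecules of the two sides at M06-2X/def2-TZVP//B3LYP-D3(BJ)/def2-SVP in the gas phase. In electronic energy in the gas phase, the change from B3LYP-D3(BJ)/def2-SVP to M06-2X/def2-TZVP//B3LYP-D3(BJ)/def2-SVP raises the barrier, counted from the reactant at its lowest located minimum, by 4.3 kcal/mol.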